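`C[Si](C)(C)[C@@H:7]1[C:2](=O)[CH:4]=[C:6]1C1CC1`

Which bonds have to be made and broken, among C2, C4, C6 and C7, in `C[Si](C)(C)[C@@H:7]1[C:2](=O)[CH:4]=[C:6]1C1CC1>>C[Si](C)(C)/[CH:7]=[C:6](\C1CC1)[CH:4]=[C:2]=O`?

The step drawn here, read from left to right, is an electrocyclic ring opening of a cyclobutenone to a vinylketene.

What stands on the left? The molecule is a ketone whose carbonyl carbon belongs to a four-membered carbocycle, and that ring also holds one carbon-carbon double bond. C2 is the carbonyl carbon, and the ring double bond is C4-C6.

What stands on the right? The same atoms now form an open chain running from C7 to C2, with the oxygen at its end. C2 is a ketene carbon, doubly bonded on both of its sides.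

Which bonds change? C2-C7 breaks, and with it the ring opens. No new pair of atoms becomes bonded: every bond on the right joins atoms that are already neighbours on the left. C2-C4 rises to a double bond. C6-C7 rises to a double bond. C4-C6 drops to a single bond.

What sits at the reacting atoms? C7 bears the trimethylsilyl group and one hydrogen, and it is drawn as a stereocentre on the left. That stereocentre is gone on the right. C6 bears the cyclopropyl group. C4 bears one hydrogen. The new C6-C7 double bond is drawn with the trimethylsilyl group cis to the cyclopropyl group.

Both reaction energies are taken between the reactant and the product, each at its lowest located minimum, the reactant side's energy being taken off the product side's; throughout this class one molecule becomes another; the level is B3LYP-D3(BJ)/def2-SVP in the gas phase, for geometries and harmonic frequencies too; 298.15 K, every species an ideal gas at 1 atm.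

A correction of -1.8 kcal/mol leads from this step's reaction energy of 1.8 kcal/mol in electronic energy to 0.0 kcal/mol in free energy.

-1.3 kcal/mol is the entropy term by itself: with the count of molecules unchanged, translation carries over and rotation nearly so; the rest of the correction, -0.5 kcal/mol, is zero-point energy and thermal enthalpy.

Over all 14,077 computed steps in which one molecule becomes another, whatever their class, none larger than 26 non-hydrogen atoms, 0.0 kcal/mol is the median correction, and from -1.7 kcal/mol to +2.8 kcal/mol lie four in five; for a step whose class is not counted, that gives: the electronic reaction energy as it stands, margin 2.8 kcal/mol.

The 919 steps counted for this class have their median correction at -1.8 kcal/mol, and four in five of the corrections lie between -2.7 kcal/mol and -0.9 kcal/mol; this step's own correction lies inside that range.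

With the class known, take 1.8 kcal/mol off a further step's electronic reaction energy to get the one in free energy, with a margin of 0.9 kcal/mol (how far that range reaches from its median); both margins are on the correction between the two kinds of energy, neither on the level's own error.

This step by the coarser rule: 1.8 kcal/mol unchanged, against 0.0 kcal/mol from the calculation, a gap of 1.8 kcal/mol, inside that rule's margin of 2.8 kcal/mol.

With the class's median, 1.8 kcal/mol less 1.8 kcal/mol, the estimate for this step, 0.0 kcal/mol, meets the computed value to the tenth; here the class's rule comes nearer.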